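Student: If I swap the methyl group on the diene for a trifluoromethyl group, what happens to the barrier of its cycloaddition with nitroethene?

Tutor: Start with the drawings. The trifluoromethyl member is `FC(F)(F)[C:5]([CH:4]=[CH2:9])=[CH2:6].O=[N+]([O-])[CH:8]=[CH2:2]>>O=[N+]([O-])[C@@H:8]1[CH2:9][CH:4]=[C:5](C(F)(F)F)[CH2:6][CH2:2]1`, and the methyl member is `C[C:5]([CH:4]=[CH2:9])=[CH2:6].O=[N+]([O-])[CH:8]=[CH2:2]>>C[C:5]1=[CH:4][CH2:9][C@H:8]([N+](=O)[O-])[CH2:2][CH2:6]1`. In each, a four-carbon diene chain runs C9, C4, C5, C6, and the alkene partner `[CH2:2]=[CH:8][N+](=O)[O-]` has C8, which bears the nitro group, and the methylene end C2. Two bonds form: C9-C8 closes at one end of the diene and C6-C2 closes at the other end. C4-C5 rises to a double bond. C9-C4, C5-C6 and C8-C2 each drop to a single bond. The product has a ring of six atoms.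

Now locate the change. The varied group stands on C5. That atom takes up no new bond to the partner. It is the direct neighbour of C6, one end of the new bond C6-C2, and it lies in the middle of the diene chain.

A forecaster who saw only the drawings argued as follows. The forecaster reasoned that the nitro-bearing alkene would take up electron density and that the diene would supply it. It reasoned that a methyl group on C5 should make the diene richer in electrons and should help the reaction. The forecaster thought that a trifluoromethyl group would pull density out of the diene, above all out of the C5-C6 double bond. The forecaster expected the methyl member to have the lower barrier. The forecaster judged that the effect should be damped, since C5 would not itself be a bonding atom.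

To set energies against that, a convention is needed: the level is ωB97M-V/def2-TZVP//B3LYP-D3(BJ)/def2-SVP in the gas phase and the energies are given in electronic energy, unless something else is named; a barrier is counted from the separated molecules. On the question of which member comes first, the blind forecast that the methyl member would have the lower barrier does not hold: the barrier in electronic energy above the separated molecules at ωB97M-V/def2-TZVP//B3LYP-D3(BJ)/def2-SVP in the gas phase for the trifluoromethyl member, 14.6 kcal/mol, is lower than that for the methyl member, 15.8 kcal/mol. The blind forecast of 3.0 kcal/mol for the gap by which the methyl member would lie below the other, both barriers taken in electronic energy above the separated molecules at ωB97M-V/def2-TZVP//B3LYP-D3(BJ)/def2-SVP in the gas phase, came out 4.2 kcal/mol too large. Going from one member to the other, the barrier in electronic energy above the separated molecules at ωB97M-V/def2-TZVP//B3LYP-D3(BJ)/def2-SVP in the gas phase of the trifluoromethyl member lies 1.2 kcal/mol below that of the methyl member.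

Next look at the two transition states, each a ring of six reacting atoms in the exo arrangement. For the quantities that describe them, the bond orders are of Wiberg's kind, in the IAO basis and the charges are IAO charges, at B3LYP-D3(BJ)/def2-SVP. The bond beside the varied group is C6-C2. In the calculation, at the transition state of the trifluoromethyl member, C6-C2 is further along than C9-C8, and C6-C2 is further along than C9-C8 at the transition state of the methyl member. As to the position along the path, the transition state is early in both members. Set side by side, the two members are about the same in the share of its change in bond order that C9-C8 has made, the share of its change in bond order that C6-C2 has made, the charge on C9, the charge on C6 and the charge on C2, all at the transition state. The nitro-bearing carbon is left: the optimised structures show C8 with a charge of -0.11 e at the transition state of the trifluoromethyl member and C8 with a charge of -0.13 e at the transition state of the methyl member.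

Where does each step end? At the product side, the reaction energy in electronic energy between the separate, relaxed molecules of the two sides at ωB97M-V/def2-TZVP//B3LYP-D3(BJ)/def2-SVP in the gas phase for the methyl member, -51.3 kcal/mol, is higher than that for the trifluoromethyl member, -53.4 kcal/mol. With the geometry's own method, the barrier in electronic energy above the separated molecules at B3LYP-D3(BJ)/def2-SVP in the gas phase for the trifluoromethyl member, 7.2 kcal/mol, is lower than that for the methyl member, 8.4 kcal/mol.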